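In `CCC[N:2]([C:1](C)=O)/[C:8](C)=[N:5]/CC>>CCC/[N:2]=[C:8](\C)[N:5](CC)[C:1](C)=O`, C1-N5 forms. C1-N2 breaks. The step drawn here, read from left to right, is a 1,3-shift of an acyl group between the two nitrogens of an amidine. In the reactant, N2 carries three substituents: a propyl group, the acetyl group through its carbonyl carbon C1, and the amidine carbon C8. C1 bears a methyl group and the carbonyl oxygen. C8 bears a methyl group and is joined to N5 by a double bond, and N5 bears an ethyl group. The reacting atoms make up the chain N2, C8 and N5, with C1 attached to N2. In the product, the new C1-N5 bond places the acetyl group on N5, which now bears the ethyl group, the acetyl group and C8. N2-C8 rises to a double bond and C8-N5 drops to a single bond. N2 now bears the propyl group and its double bond to C8. In this class one molecule passes through the saddle point; its barriers here are measured from the reactant at its lowest located minimum, at B3LYP-D3(BJ)/def2-SVP, gas phase, on that level's own geometries and harmonic frequencies. Vibrations keep half a quantum each even at absolute zero: the zero-point energy; its change on the way to the saddle point goes into the barrier. For this step the calculation gives 29.0 kcal/mol in electronic energy and 27.0 kcal/mol with zero-point energy: its correction is -2.0 kcal/mol. -1.8 kcal/mol is the median correction over 78 of the class's steps, and -2.1 kcal/mol to -1.4 kcal/mol holds four in five of them; the step told here lies inside that range. To estimate a further step of this class, take 1.8 kcal/mol off its electronic barrier and expect to be within 0.4 kcal/mol, as for at least four in five counted steps. Applied here the rule yields 27.2 kcal/mol, the calculation 27.0 kcal/mol; that leaves 0.2 kcal/mol, which is inside the margin.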